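Let us begin at the board with what sits on the reacting atoms, and write the reaction out in full: `[OH:6]C([C@@H]1CN(CCC1)c1ncnc(c1)N[C@@H](C)c1ccc(cc1)F)(C)C.c1c(cc[n+:1]([C:8](C(C)C)=O)c1)N1CCCC1.C[C:9](=O)[O-:4]>>C[C@H](Nc1ncnc(c1)N1C[C@@H](C(C)(C)[O:6][C:8](=O)C(C)C)CCC1)c1ccc(F)cc1.[OH:4][C:9](=O)C.c1cc(N2CCCC2)cc[n:1]1`. O6 is the hydroxyl oxygen of the substrate, H6 is its hydrogen, and the carbon bearing O6 carries two methyl groups and a ring carbon. C8 is the carbonyl carbon of the isobutyryl pyrrolidinopyridinium. It carries an isopropyl group and is bonded to N1, the positively charged ring nitrogen. A pyrrolidino group stands on the ring carbon across from N1. O4 bears the formal negative charge of the acetate, and its neighbour C9 is the carboxylate carbon. Reading the two sides of the arrow, O6-C8 and H6-O4 form, and C8-N1 and O6-H6 break.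

The change drawn is an acyl transfer from an acyl pyridinium ion to an alcohol, with a carboxylate taking the proton.

What should we make of this from the structures alone? The forecaster was shown the drawings, the bonds that change, the method and the questions, but no number. The forecaster argued that the pyrrolidino group would donate strongly into the ring. That donation should make C8 less electrophilic and the pyridine a poorer leaving group. The forecaster expected a real cost in the approach to C8 from the two methyl groups of the alcohol and the isopropyl group. The forecaster reasoned that the nearby acetate and the collapse of opposite charges would hold the barrier down.

For the proton, the forecaster reasoned that an alkoxide in the gas phase would be a much stronger base than acetate. H6 should therefore stay on O6 until O6 is bonding substantially to C8. That bonding should drain the developing negative charge at O6 into the carbonyl group. The forecaster thought that O6 would then be an acid like an oxonium ion and give up its proton readily to the acetate. The forecaster expected a transition state late in proton transfer, with H6 shared but closer to O4.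

Now the calculation. For the bonds that must break, it has C8-N1 of length 1.48 Å at the path's reactant end and O6-H6 measuring 1.01 Å at the reactant end of the path. For the bonds that form, we have an O6-C8 separation of 1.36 Å at the path's end and H6-O4 measuring 0.98 Å at the product end of the path. Now the saddle point itself. The computed structure has lengths of 1.92 Å for O6-C8 and 1.13 Å for H6-O4 and 1.54 Å for C8-N1 and 1.30 Å for O6-H6 in the transition state. The forecast of 1.12 Å for H6-O4 ended up 0.01 Å too short. For the bond that H6 leaves, the guess of 1.32 Å for O6-H6 turned out 0.02 Å too long.

GFN2-xTB supplied the Wiberg bond orders. How far has each bond changed at the transition state? On the side of the acyl carbon we find O6-C8 with a bond order of 0.36 at the saddle and C8-N1 with a bond order of 0.80. On the side of the proton we find O6-H6 with a bond order of 0.29 and H6-O4 with a bond order of 0.53. In the acetate we note C9-O4 with a bond order of 1.30.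

How high is the climb? Both geometries and energies rest on OrbMol v2 (a neural network potential). The potential mimics ωB97M-V with def2-TZVPD. Every electronic energy includes a correction from a small network taught on like steps at the potential's target DFT level. The zero is the minimum on the reactant side, with gas-phase electronic energy; at the start of the path the molecules form a single complex. The climb comes out as an activation barrier of 9.3 kcal/mol. The blind guess of 15.0 kcal/mol for the barrier ended up 5.7 kcal/mol too high. For the step as a whole we have a -12.4 kcal/mol reaction energy between the minima at either end, the products staying together as one complex. The start is one located arrangement of the partners, in one conformer, which need not be the lowest. The electronic energies include no zero-point energy, while a hydrogen moves in this step. At the end of this path the pyridine has left the carbon; a shallow tetrahedral adduct on the way is not ruled out at the reference level.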